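What happens, bond by bond, in the step `CS(=O)(=O)[N:5]=[N+:1]=[N-:8].CN(C)/[CH:6]=[CH:9]/C#N>>CN(C)[C@@H:6]1[N:5](S(C)(=O)=O)[N:1]=[N:8][C@H:9]1C#N`, and how high is its barrier?

Two bonds have to form, N5-C6 and N8-C9. No atom leaves either molecule; N5-N1 drops to a single bond, and C6-C9 drops to a single bond. The step drawn here, read from left to right, is a 1,3-dipolar cycloaddition of an azide to an alkene. Partner A is `CS(=O)(=O)[N:5]=[N+:1]=[N-:8]`, which bears N1, N5 and N8, and partner B is `CN(C)/[CH:6]=[CH:9]/C#N`, which bears C6 and C9. The methylsulfonyl group stands on N5, the dimethylamino group on C6 and the cyano group on C9. N1 is the central nitrogen of the chain and N8 its terminal one. N5 ends bonded to C6 and N8 to C9, so a ring closes. The product holds a ring of five atoms, three of them nitrogen and two carbon.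

Does an intermediate lie between the two ends of the path, and do N5-C6 and N8-C9 grow evenly? The path runs in one stage. Its saddle point has 2.38 Å for N5-C6 and 2.01 Å for N8-C9 at the transition state. Beside these stand N5-C6 measuring 1.52 Å at the product end of the path and N8-C9 measuring 1.50 Å.

How far has each new bond come? Here charges are IAO charges and bond orders are Wiberg bond orders in the IAO basis, at B3LYP-D3(BJ)/def2-SVP. N5-C6 has covered 19% of the way to its product bond order at the transition state, and N8-C9 has covered 48% of the way to its product bond order. As for the sequence, along the path N8-C9 changes before N5-C6. What of the two drawn double bonds that end as single bonds? The optimised structure has an N5-N1 bond order of 1.30 at the transition state and a C6-C9 bond order of 1.27. Where between the two ends does the saddle point lie? The saddle point is early, and the two forming bonds have made 33% of their change in bond order on average at the transition state. For the pair of forming bonds the calculation finds a synchronicity of 0.57 at the transition state.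

Which partner gives electrons to the other? The frontier orbitals speak to that: the gap from the HOMO of partner A to the LUMO of partner B at B3LYP-D3(BJ)/def2-SVP, 7.8 eV, is larger than the gap from the HOMO of partner B to the LUMO of partner A at B3LYP-D3(BJ)/def2-SVP, 3.8 eV. Partner B has given up 0.34 e of charge at the transition state, and partner A has taken up 0.34 e of charge at the transition state. Does the charge on C9 move with that transfer? The calculation has C9 with a charge of -0.33 e at the reactant end of the path and C9 with a charge of -0.22 e at the transition state.

How high is the climb to this saddle point? What follows is electronic energy at ωB97M-V/def2-TZVP on geometries from B3LYP-D3(BJ)/def2-SVP in the gas phase, with each barrier counted from the separated molecules, wherever nothing else is named. The calculation gives a barrier of 13.1 kcal/mol above the separated molecules, in electronic energy at ωB97M-V/def2-TZVP//B3LYP-D3(BJ)/def2-SVP in the gas phase. Does a continuum medium alter that climb? Going from the gas phase to the SMD (solvation model based on density) continuum model of acetonitrile at B3LYP-D3(BJ)/def2-SVP, in electronic energy, raises the barrier, counted from the separated molecules, by 1.7 kcal/mol. Where does the step end? The step ends with a -17.5 kcal/mol reaction energy between the separate, relaxed molecules of the two sides, in electronic energy at ωB97M-V/def2-TZVP//B3LYP-D3(BJ)/def2-SVP in the gas phase.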